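Let us look at what sits on the reacting atoms of the two molecules on the board: `Fc1ccccc1[C:9]#[N+:4][O-:6].C[C:2]#[CH:8]>>C[c:2]1[o:6][n:4][c:9](-c2ccccc2F)[cH:8]1`. On the left, C9 carries a benzene ring with a fluorine on the ring carbon next to the point of attachment, and C9 is joined to N4, which is joined to O6. N4 bears the formal plus charge and O6 the formal minus charge. In the second molecule, C2 carries a methyl group and C8 carries a hydrogen, and a triple bond joins these two carbons. On the right, C9-C8 and O6-C2 are new bonds. They close a ring of five atoms: O6, N4, C9, C8 and C2. The methyl group stays on C2, and the fluorinated benzene ring stays on C9.

The step drawn here, read from left to right, is a 1,3-dipolar cycloaddition of a nitrile oxide to an alkyne.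

The saddle point and the minima on both sides were optimised at B3LYP-D3(BJ)/def2-SVP, and at that saddle point the reacting atoms form a ring of five atoms. Each other level we discuss is a single point on those geometries. So we have some open questions. How high is the barrier at the geometry's own level? How far does each other level shift it? What becomes of the reaction energy from level to level?

Before we write any energy on the board, note that energies are given in electronic energy at B3LYP-D3(BJ)/def2-SVP in the gas phase and a barrier is counted from the separated molecules, unless something else is named.

We begin with the shifts. In the calculation, at B3LYP-D3(BJ)/def2-SVP, in electronic energy, the D3(BJ) dispersion term lowers the barrier, counted from the separated molecules, by 5.3 kcal/mol. Now we change the functional and keep the basis set: from B3LYP-D3(BJ)/def2-SVP to ωB97X-D/def2-SVP//B3LYP-D3(BJ)/def2-SVP the barrier, counted from the separated molecules, rises by 3.8 kcal/mol; both barriers are in electronic energy in the gas phase. Next we keep that functional and change the basis set: from B3LYP-D3(BJ)/def2-SVP to ωB97X-D/6-311+G(d,p)//B3LYP-D3(BJ)/def2-SVP the barrier, counted from the separated molecules, rises by 4.9 kcal/mol; both barriers are in electronic energy in the gas phase. Then we keep that basis set and change the functional: from B3LYP-D3(BJ)/def2-SVP to M06-2X/6-311+G(d,p)//B3LYP-D3(BJ)/def2-SVP the barrier, counted from the separated molecules, rises by 5.2 kcal/mol; both barriers are in electronic energy in the gas phase.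

Now for the barriers themselves, in the same order. The step starts from a barrier that comes to 10.9 kcal/mol in electronic energy above the separated molecules at B3LYP-D3(BJ)/def2-SVP in the gas phase. Beside it we write a barrier that comes to 16.2 kcal/mol in electronic energy above the separated molecules at B3LYP/def2-SVP//B3LYP-D3(BJ)/def2-SVP in the gas phase. Next comes a barrier that comes to 14.7 kcal/mol in electronic energy above the separated molecules at ωB97X-D/def2-SVP//B3LYP-D3(BJ)/def2-SVP in the gas phase. The larger basis set on our list brings a barrier that comes to 15.8 kcal/mol in electronic energy above the separated molecules at ωB97X-D/6-311+G(d,p)//B3LYP-D3(BJ)/def2-SVP in the gas phase. The last entry in this column is a barrier that comes to 16.1 kcal/mol in electronic energy above the separated molecules at M06-2X/6-311+G(d,p)//B3LYP-D3(BJ)/def2-SVP in the gas phase.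

That leaves the two ends of the step, the starting molecules and the product `Cc1cc(-c2ccccc2F)no1`. What lies between them? The calculation has a reaction energy that comes to -82.6 kcal/mol in electronic energy between the separate, relaxed molecules of the two sides at B3LYP-D3(BJ)/def2-SVP in the gas phase. Beside it we write a reaction energy that comes to -77.2 kcal/mol in electronic energy between the separate, relaxed molecules of the two sides at B3LYP/def2-SVP//B3LYP-D3(BJ)/def2-SVP in the gas phase. Next comes a reaction energy that comes to -88.6 kcal/mol in electronic energy between the separate, relaxed molecules of the two sides at ωB97X-D/def2-SVP//B3LYP-D3(BJ)/def2-SVP in the gas phase. Then we have a reaction energy that comes to -83.3 kcal/mol in electronic energy between the separate, relaxed molecules of the two sides at ωB97X-D/6-311+G(d,p)//B3LYP-D3(BJ)/def2-SVP in the gas phase. The column closes with a reaction energy that comes to -83.0 kcal/mol in electronic energy between the separate, relaxed molecules of the two sides at M06-2X/6-311+G(d,p)//B3LYP-D3(BJ)/def2-SVP in the gas phase.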